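`C[S:7]Cc1cc(F)cc(F)c1.CC(=O)[CH2:1][Br:9]`

Let us look at what sits around the two reacting atoms. S7 is a neutral sulfur with two carbon neighbours: a methyl group on one side and a methylene on the other, and that methylene carries a benzene ring with two fluorines, each meta to the point of attachment. C1 is a methylene as well; it carries Br9 on one side and a carbonyl carbon on the other, and that carbonyl carbon bears a methyl group. Written out, the step is `C[S:7]Cc1cc(F)cc(F)c1.CC(=O)[CH2:1][Br:9]>>CC(=O)[CH2:1][S@+:7](C)Cc1cc(F)cc(F)c1.[Br-:9]`. S7-C1 forms and C1-Br9 breaks, so S7 ends with three carbon neighbours and a formal positive charge, and Br9 leaves as bromide with a formal negative charge. As drawn, from left to right, this step is a bimolecular alkylation of a sulfide by an alkyl halide to a sulfonium salt.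

What should we write on the board from these structures alone? The carbonyl group beside C1 should ease backside attack at that carbon, and bromide should be an excellent leaving group. The fluorinated ring should dull S7 slightly. From these points the forecaster inferred a value for the barrier above the complex of the two partners. The forecaster reasoned that both bonds would change in one motion through a single transition state, with no plateau along the way. Sulfur should be a soft, weak nucleophile and bromide should leave readily, so the forecaster expected C1-Br9 to change ahead of S7-C1. Neutrals would become ions here, and the forecaster still judged the transition state central because of the carbonyl group and the good leaving group.

Now we turn to the calculation. What follows is electronic energy at B3LYP-D3(BJ)/ma-def2-SVP (with p functions on hydrogen) in a conductor-like polarizable continuum model of acetonitrile wherever nothing else is named, with each barrier counted from the complex of the two partners; the geometries were optimised in that medium too. By bond order is meant the Wiberg bond order in the IAO basis, by charge the IAO charge.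

We put S7-C1 and C1-Br9 on the board. 26% into the stretch of the path in which the bonds change, the electronic energy at B3LYP-D3(BJ)/ma-def2-SVP (with p functions on hydrogen) in a conductor-like polarizable continuum model of acetonitrile stands at 9.7 kcal/mol above the complex of the two partners; S7-C1 is 2.65 Å long (bond order 0.18), C1-Br9 is 2.29 Å long (0.68).

Where does the transition state lie? The transition state comes at 48% of the stretch of the path in which the bonds change. The blind forecast that the transition state would be central holds: judged by how far the bond changes have come at the transition state, 49% on average (under 40% early, over 60% late), the transition state is central; the per cent of the stretch says where it lies on the way, which is another measure.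

How high does that saddle point stand? Recomputed on the same geometries, the step has a barrier of 20.0 kcal/mol in electronic energy above the complex of the two partners at ωB97M-V/def2-TZVP//B3LYP-D3(BJ)/ma-def2-SVP (with p functions on hydrogen) in a conductor-like polarizable continuum model of acetonitrile. The path itself has a barrier of 12.9 kcal/mol in electronic energy above the complex of the two partners at B3LYP-D3(BJ)/ma-def2-SVP (with p functions on hydrogen) in a conductor-like polarizable continuum model of acetonitrile. The blind forecast of 15.0 kcal/mol for the barrier in electronic energy above the complex of the two partners at B3LYP-D3(BJ)/ma-def2-SVP (with p functions on hydrogen) in a conductor-like polarizable continuum model of acetonitrile was 2.1 kcal/mol too high.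

Do S7-C1 and C1-Br9 change together or one after the other? S7-C1 is half changed at 56% of the stretch of the path in which the bonds change. C1-Br9 is half changed at 43% of that stretch. The blind forecast that C1-Br9 would change before S7-C1 along the path has the numbers leaning in its favour: they put C1-Br9 ahead, though not by enough on every measure for a firm call.

For the profile as a whole, the forecast that the path would run in one stage holds: the path has a single stage.

Now we return to S7-C1 and C1-Br9 once again. 77% into the stretch of the path in which the bonds change, the electronic energy at B3LYP-D3(BJ)/ma-def2-SVP (with p functions on hydrogen) in a conductor-like polarizable continuum model of acetonitrile stands at 7.4 kcal/mol above the complex of the two partners; S7-C1 is 2.11 Å long (bond order 0.73), C1-Br9 is 2.80 Å long (0.13). At 77% of that stretch the path is not yet at its end: the energy there lies 14.2 kcal/mol above the minimum at the product end of the path. The step has a reaction energy in electronic energy between the minima at the two ends of the path at B3LYP-D3(BJ)/ma-def2-SVP (with p functions on hydrogen) in a conductor-like polarizable continuum model of acetonitrile that comes to -6.8 kcal/mol.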